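Bonds to track in `FC(F)([C@:6]([C@H](c1ccc(Cl)c(c1O)F)Nc1c2ccc(C)nc2ccc1)([O:5][C:2](=[O:3])C)[CH2:8]SCC)F>>C(S/[CH:8]=[C:6](\[C@H](c1ccc(Cl)c(F)c1O)Nc1cccc2nc(ccc21)C)C(F)(F)F)C.[O:5]=[C:2](C)[OH:3]`: O3-H8 forms, C6-O5 breaks, C8-H8 breaks. The reaction is a loss of acetic acid from an acetate.

Reading the drawing: C6 carries O5 of the acetate, a trifluoromethyl group, C8, and a carbon bearing an amino nitrogen and a ring with chlorine, fluorine and hydroxyl on it. C8 carries the ethylthio group and two hydrogens, one of them H8. O3 is the carbonyl oxygen on C2, and C2 is bonded to O5, so H8 lands on the same acetate that comes off C6. The drawing has no outside base. C8-C6 rises to a double bond, O5-C2 becomes a double bond, and C2-O3 becomes single. The two acetate oxygens trade roles: O3 is the carbonyl oxygen in the reactant and the hydroxyl oxygen in the product, and O5 goes from the singly bonded ester oxygen to the carbonyl oxygen.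

What is open? How far has C6-O5 stretched at the transition state, and how far has C8-H8? Where does H8 sit between C8 and O3 there?

For reference, the computed structure shows C6-O5 measuring 1.42 Å at the reactant end of the path and C8-H8 at 1.09 Å in the path's first minimum. Against those, the calculation has lengths of 1.32 Å for O3-H8 and 1.99 Å for C6-O5 and 1.30 Å for C8-H8 in the transition state. The acetic acid has O3-H8 of length 0.98 Å in the path's last minimum.

How much bonding do the breaking bonds keep at the transition state, and how much does the new one carry? The Wiberg bond orders stem from GFN2-xTB. The three bonds on my list stand at a bond order of 0.31 for C6-O5 at the transition state, a bond order of 0.46 for C8-H8 and a bond order of 0.35 for O3-H8. The acetate's two carbon-oxygen bonds and C8-C6 show a bond order of 1.44 for C2-O3, a bond order of 1.45 for O5-C2 and a bond order of 1.33 for C8-C6.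

Now the energy: how high is the barrier, and where does the step finish? Gas-phase electronic energy is meant, measured from the minimum at the start of the path. The source of both geometries and energies is the neural network potential OrbMol v2. The potential aims to copy ωB97M-V with def2-TZVPD. Every electronic energy carries a correction from a small network trained on related steps at the potential's target DFT level. The step costs a barrier that comes to 49.6 kcal/mol. Its balance is a reaction energy of 0.6 kcal/mol between the path's two minima, the products staying together as one complex. The path began from one starting conformer. Zero-point energy is not part of the electronic energies, and a hydrogen moves in this step.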